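Bonds to make and break, read from `CC[C:5](=[O:4])/[CH:2]=[C:3](/C)[O:6][C:1](=O)c1cccc(Cl)c1>>CC/[C:5]([O:4][C:1](=O)c1cccc(Cl)c1)=[CH:2]/[C:3](C)=[O:6]`: O4-C1 forms and O6-C1 breaks. The step drawn here, read from left to right, is a 1,5-shift of an acyl group between the two oxygens of an enol ester of a 1,3-dicarbonyl compound.

The reactant carries a five-atom chain, O4, C5, C2, C3, O6, and the acyl carbon C1 hangs on its O6 end. C5 is a ketone carbon: it bears the ethyl group, a double bond to O4 and a single bond to C2. C2 has one hydrogen and a double bond to C3. C3 bears a methyl group and O6, and O6 is the ester oxygen that joins the chain to C1. As drawn, C5 and O6 stand on the same side of the C2-C3 double bond. C1 has its own carbonyl oxygen, which carries no label, and a benzene ring with a chlorine meta to the point of attachment. No atom carries a formal charge.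

Four other bonds along the chain change in order. C5-C2 rises to a double bond. C3-O6 rises to a double bond. O4-C5 drops to a single bond. C2-C3 drops to a single bond.

The product has the acyl group on O4. C5 now bears the ethyl group, the ester oxygen O4 and a double bond to C2, and C3 is a ketone carbon with its methyl group and O6. As drawn, O4 and C3 stand on the same side of the C5-C2 double bond.

Counted from the reactant at its lowest located minimum: electronic energies, gas phase, geometries from B3LYP-D3(BJ)/def2-SVP throughout. Between B3LYP-D3(BJ)/def2-SVP and B3LYP-D3(BJ)/def2-TZVP this step's barrier moves by -0.3 kcal/mol: from 15.0 kcal/mol to 14.7 kcal/mol. For that change the class's median is -0.1 kcal/mol over 160 steps computed alike; eight of ten lie between -0.5 kcal/mol and +0.7 kcal/mol; this step lies inside that span. The class's median move, -0.1 kcal/mol, is small: what counts on a next step of this class computed alike is the allowance: the barrier at B3LYP-D3(BJ)/def2-SVP with the median added came within 0.8 kcal/mol of the barrier at B3LYP-D3(BJ)/def2-TZVP in eight of ten or more of these steps. Tried on this step: 14.9 kcal/mol expected, 14.7 kcal/mol found at B3LYP-D3(BJ)/def2-TZVP: off by 0.2 kcal/mol, inside the allowance.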